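`N#C/[CH:1]=[CH:8]/[CH:5]=[CH2:3].C1CC1[CH:2]=[O:7]>>N#C[C@H:1]1[CH:8]=[CH:5][CH2:3][C@H:2](C2CC2)[O:7]1`

`[CH2:3]=[CH:5][CH:8]=[CH2:1].C1CC1[CH:2]=[O:7]>>C1CC1[C@H:2]1[CH2:3][CH:5]=[CH:8][CH2:1][O:7]1`

The two reactions shown share their class: either one, taken from left to right as drawn, is a hetero-Diels-Alder reaction of a diene with a heterodienophile.

The single change between the two structures is the group on C1: a cyano group in the cyano member, a hydrogen atom in the hydrogen member. On the left-hand side of each reaction stand two molecules. One is a diene, with double bonds C8-C1 and C3-C5 joined by the single bond C5-C8. The other is an aldehyde, with a cyclopropyl group on the carbonyl carbon C2 and the double bond C2-O7. On the right-hand side of each reaction stands one molecule, a six-membered ring of O7, C1, C8, C5, C3 and C2. Two bonds form, C3-C2 and C1-O7, and these join the two molecules of the left-hand side. C2-O7, C3-C5 and C8-C1 each drop to a single bond, and C5-C8 rises to a double bond. No bond between labelled atoms is gone entirely. In the cyano member the cyano group sits directly on C1, an atom whose bonds change, on both sides: at the end of the diene on the left-hand side, and on the ring carbon bonded to O7 on the right-hand side. In the hydrogen member C1 is a methylene end on the left-hand side and a ring methylene on the right-hand side.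

One definition serves both members: right-hand side less left-hand side, taken between the separate, relaxed molecules of the two sides; two reaction energies within 1.0 kcal/mol of each other are too close to call; otherwise the more negative one is named as the lower; gas phase and electronic energy are common to the four reaction energies; the same structures, those optimised at B3LYP-D3(BJ)/def2-SVP, are used at both levels.

At B3LYP-D3(BJ)/def2-SVP the reaction energy of the cyano member is -17.6 kcal/mol and that of the hydrogen member -22.6 kcal/mol; the hydrogen member's reaction energy is the lower of the two, by 5.0 kcal/mol.

The cyano member's reaction energy at B3LYP-D3(BJ)/def2-TZVP amounts to -10.5 kcal/mol, the hydrogen member's to -16.4 kcal/mol; the hydrogen member's reaction energy is the lower of the two, by 5.9 kcal/mol.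

The difference, the hydrogen member's reaction energy less the cyano member's, is what a formal exchange would cost or give: the hydrogen member's reaction forwards together with the cyano member's backwards.

The cyano member's reaction energy shifts by +7.1 kcal/mol between B3LYP-D3(BJ)/def2-SVP and B3LYP-D3(BJ)/def2-TZVP; the hydrogen member's shifts by +6.2 kcal/mol; the difference reads -5.0 kcal/mol at B3LYP-D3(BJ)/def2-SVP and -5.9 kcal/mol at B3LYP-D3(BJ)/def2-TZVP and so changes by 0.9 kcal/mol.

For 527 pairs from 530 reactions of the class, the median sizes are 6.7 kcal/mol for the shift of a reaction energy and 0.4 kcal/mol for the change of a difference; in eight pairs out of ten the change stays at 1.0 kcal/mol or less; of 381 pairs with a lower member at B3LYP-D3(BJ)/def2-SVP, that member is still the lower at B3LYP-D3(BJ)/def2-TZVP in 360, the other one in 2, and the call is too close in 19; that count includes this pair.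

For a pair of the class that was not counted, the difference at B3LYP-D3(BJ)/def2-SVP serves as the estimate at B3LYP-D3(BJ)/def2-TZVP, to within 1.0 kcal/mol eight times out of ten; the ranking is kept in 360 of 381 ranked pairs; single reaction energies are shifted at least twice as much, 6.7 kcal/mol against 0.4 kcal/mol in the median; the counts compare one setting with the other and give no verdict on either level.

For this pair the rule is off by 0.9 kcal/mol, a miss within the 1.0 kcal/mol that covers eight pairs in ten; the hydrogen member stays the lower member, at B3LYP-D3(BJ)/def2-SVP and at B3LYP-D3(BJ)/def2-TZVP.

How often such an estimate holds was counted on some computed cases of the class; for further cases it may hold less often.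

On the same geometries the more reliable ωB97M-V/def2-TZVP gives reaction energies of -20.5 kcal/mol for the cyano member and -24.1 kcal/mol for the hydrogen member.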